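Let us start with what is drawn on the board, `CN(C)[C:2]([O:5][C@@H:3](C(N)=O)[CH:8]=[CH2:6])=[CH2:7]`. C2 carries a dimethylamino group, the terminal methylene C7 and the oxygen O5. O5 is joined to C3, and C3 bears a primary amide group and the vinyl unit made of C8 and C6. Going round, we pass C7, C2, O5, C3, C8 and C6, so the two methylene ends can meet. C7-C6 forms. O5-C3 breaks. C2-O5 rises to a double bond, and C3-C8 rises to a double bond. C7-C2 drops to a single bond, and C8-C6 drops to a single bond. What we get is `CN(C)[C:2](=[O:5])[CH2:7][CH2:6]/[CH:8]=[CH:3]/C(N)=O`, an amide carbonyl at C2 and an alkene next to the primary amide group. At the transition state the reacting atoms form a ring of six atoms in a chair.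

How high is the climb, judged from the drawing alone? The forecaster reasoned that the dimethylamino group pushes electron density toward C7 and makes that carbon nucleophilic. It reasoned that the primary amide group on C3 weakens the carbon-oxygen bond that has to go. The climb should therefore be easier than in an allyl vinyl ether without these groups. For the reaction energy, the forecaster argued that a weak enol-type carbon-oxygen bond and an isolated alkene are traded for a strong amide carbonyl, a new carbon-carbon bond and a conjugated unsaturated amide. It expected a strongly downhill step.

Now we need a convention: energies are given in electronic energy at ωB97M-V/def2-TZVP//B3LYP-D3(BJ)/def2-SVP in the gas phase, unless something else is named, and a barrier is counted from the reactant at its lowest located minimum. On those terms the calculation gives a 24.4 kcal/mol barrier in electronic energy above the reactant at its lowest located minimum at ωB97M-V/def2-TZVP//B3LYP-D3(BJ)/def2-SVP in the gas phase. The blind forecast of 24.0 kcal/mol for the barrier in electronic energy above the reactant at its lowest located minimum at ωB97M-V/def2-TZVP//B3LYP-D3(BJ)/def2-SVP in the gas phase was 0.4 kcal/mol too low, which counts as a hit. Across the whole step we find a reaction energy in electronic energy between the separate, relaxed molecules of the two sides at ωB97M-V/def2-TZVP//B3LYP-D3(BJ)/def2-SVP in the gas phase that comes to -34.6 kcal/mol. On that side of the ledger, the blind forecast of -27.0 kcal/mol for the reaction energy in electronic energy between the separate, relaxed molecules of the two sides at ωB97M-V/def2-TZVP//B3LYP-D3(BJ)/def2-SVP in the gas phase was 7.6 kcal/mol too high.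

From where do we count? The same saddle point also has a 23.0 kcal/mol barrier in electronic energy above the minimum at the reactant end of the path at ωB97M-V/def2-TZVP//B3LYP-D3(BJ)/def2-SVP in the gas phase.

Next we keep the geometries and change the level. Side by side, the barrier in electronic energy above the reactant at its lowest located minimum in the gas phase, always with the saddle point and the minima on both sides as optimised at B3LYP-D3(BJ)/def2-SVP, comes to 18.2 kcal/mol at B3LYP-D3(BJ)/def2-SVP, 25.3 kcal/mol at M06-2X/def2-TZVP, 20.8 kcal/mol at PBE0-D3(BJ)/def2-SVP, 22.9 kcal/mol at ωB97X-D/6-311+G(d,p) and 24.4 kcal/mol at ωB97M-V/def2-TZVP. Taking the shifts one at a time, set against B3LYP-D3(BJ)/def2-SVP, PBE0-D3(BJ)/def2-SVP//B3LYP-D3(BJ)/def2-SVP raises the barrier, counted from the reactant at its lowest located minimum, by 2.5 kcal/mol, both in electronic energy in the gas phase. Set against B3LYP-D3(BJ)/def2-SVP, ωB97X-D/6-311+G(d,p)//B3LYP-D3(BJ)/def2-SVP raises the barrier, counted from the reactant at its lowest located minimum, by 4.7 kcal/mol, both in electronic energy in the gas phase. Set against B3LYP-D3(BJ)/def2-SVP, M06-2X/def2-TZVP//B3LYP-D3(BJ)/def2-SVP raises the barrier, counted from the reactant at its lowest located minimum, by 7.1 kcal/mol, both in electronic energy in the gas phase.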